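`FC(F)[C:7]1=[CH:4][C:9](=[O:1])[C:8](=[O:2])[O:10]1>>FC(F)[C:7]([CH:4]=[C:9]=[O:1])=[O:10].[C-:8]#[O+:2]`

`Clc1ccc([C:7]2=[CH:4][C:9](=[O:1])[C:8](=[O:2])[O:10]2)cc1>>Clc1ccc([C:7]([CH:4]=[C:9]=[O:1])=[O:10])cc1.[C-:8]#[O+:2]`

The two reactions shown share their class: either one, taken from left to right as drawn, is a loss of carbon monoxide from a furan-2,3-dione to an alpha-oxoketene.

The difluoromethyl member carries a difluoromethyl group on C7 and the 4-chlorophenyl member a 4-chlorophenyl group on that same atom; the two structures differ in nothing else. In each reaction the left-hand side is one molecule, a furan-2,3-dione built on a five-membered ring. The right-hand side is two molecules, an alpha-oxoketene and carbon monoxide, and the ring is gone. In both members two bonds break: O10-C8 and C8-C9, the two ring bonds of C8. The right-hand side has no bond between atoms that are unconnected on the left. C8 and O2 make up the carbon monoxide, where C8-O2 is a triple bond in place of the double bond on the left. In the alpha-oxoketene, C4-C7, double on the left, is single; C9-C4, single on the left, is double; and O10-C7, single on the left, is double. The changed group is bonded to C7 on both sides: a ring atom on the left, a carbonyl carbon on the right. It therefore sits directly on an atom whose bonds change, one atom away from the broken bond O10-C8.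

The reaction energies compared are electronic ones, from the single level B3LYP-D3(BJ)/def2-SVP; both reaction energies are defined alike: the difference between the separate, relaxed molecules of the two sides, with the left-hand side subtracted; a difference of 1.0 kcal/mol or less is too close to call; above that, the lower reaction energy is the more negative or less positive one; the structures of reactants and products were optimised once, in the gas phase, and both media use them. In the gas phase the difluoromethyl member shows a reaction energy of 16.5 kcal/mol, the 4-chlorophenyl member one of 22.2 kcal/mol; the two differ by 5.7 kcal/mol, with the difluoromethyl member the lower. In a conductor-like polarizable continuum model of toluene the reaction energy of the difluoromethyl member is 17.3 kcal/mol and that of the 4-chlorophenyl member 23.1 kcal/mol; the two differ by 5.8 kcal/mol, with the difluoromethyl member the lower. The difference, the 4-chlorophenyl member's reaction energy less the difluoromethyl member's, is what a formal exchange would cost or give: the 4-chlorophenyl member's reaction forwards together with the difluoromethyl member's backwards. The step from the gas phase to the conductor-like model of toluene changes the reaction energy of the difluoromethyl member by +0.8 kcal/mol and that of the 4-chlorophenyl member by +0.9 kcal/mol; the difference reads +5.7 kcal/mol in the gas phase and +5.8 kcal/mol in the conductor-like model of toluene and so changes by 0.1 kcal/mol. In this class, where 341 pairs of 235 reactions are counted, this change of medium shifts a reaction energy by 0.9 kcal/mol and the difference within a pair by 0.2 kcal/mol, median sizes; in eight pairs out of ten the difference changes by at most 0.5 kcal/mol; a lower member can be named in the gas phase in 196 pairs: in the conductor-like model of toluene the same member is lower in 190, the other in none, and the call is too close in 6; this pair was itself counted. If a further pair from the class is to be judged, take the difference as it stands in the gas phase and use that value in the conductor-like model of toluene: eight pairs out of ten stay within 0.5 kcal/mol; of the 196 ranked pairs the ranking survives in 190; one reaction energy alone shifts by 0.9 kcal/mol in the median, at least double the 0.2 kcal/mol of a difference; the accuracy of the continuum model is not what these counts test. For this pair the rule is off by 0.1 kcal/mol, a miss within the 0.5 kcal/mol that covers eight pairs in ten; the ranking is the same both times: the difluoromethyl member lies lower in the gas phase and in the conductor-like model of toluene.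

How often such an estimate holds was counted on some computed cases of the class; for further cases it may hold less often.

The gas-phase reaction energies are better taken from ωB97M-V/def2-TZVP, which on the same geometries gives +9.9 kcal/mol for the difluoromethyl member and +14.0 kcal/mol for the 4-chlorophenyl member.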